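The phenoxy member: `[CH:2]#[N+:4][CH2-:3].C[C:5](C)=[CH:6]Oc1ccccc1>>C[C:5]1(C)[CH:2]=[N:4][CH2:3][C@H:6]1Oc1ccccc1`

The dimethoxymethyl member: `[CH:2]#[N+:4][CH2-:3].COC(OC)[CH:6]=[C:5](C)C>>COC(OC)[C@@H:6]1[CH2:3][N:4]=[CH:2][C:5]1(C)C`

Read from left to right, both reactions drawn here are of one class: each is a 1,3-dipolar cycloaddition of a nitrile ylide to an alkene.

A single group separates the two structures: the phenoxy member has a phenoxy group on C6, and the dimethoxymethyl member has a dimethoxymethyl group on that atom. The partner in both is the nitrile ylide `[CH:2]#[N+:4][CH2-:3]`, a chain of three heavy atoms: C2 carries one hydrogen and is triply bonded to N4, which bears the formal positive charge and is joined to C3, a methylene end with the formal negative charge. Each alkene has a double bond C5-C6, with two methyl groups on C5 and one hydrogen on C6. In the phenoxy member an oxygen links C6 to a phenyl ring; in the dimethoxymethyl member C6 is bonded to a carbon that bears one hydrogen and two methoxy groups. In both members two bonds form, C2-C5 and C3-C6, and C5-C6 drops to a single bond. As drawn, no bond breaks, and the triple bond of the ylide becomes a carbon-nitrogen double bond. The changed group sits directly on C6, an atom that gains a bond. Each product is a five-membered ring of C5, C2, N4, C3 and C6, with a double bond between C2 and N4, two methyl groups on C5, and the phenoxy or dimethoxymethyl group on C6.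

The kind of energy and the level stay the same throughout: electronic energy, at B3LYP-D3(BJ)/def2-SVP; at 1.0 kcal/mol or less a gap counts as too close to call; the zero of both barriers is the separated molecules; no structure is optimised anew in the solvent model: the geometries are the gas-phase ones.

The barriers in the gas phase are 8.7 kcal/mol for the phenoxy member and 5.2 kcal/mol for the dimethoxymethyl member; between the two lies a gap of 3.5 kcal/mol, the dimethoxymethyl member being the lower.

The phenoxy member comes to a barrier of 11.0 kcal/mol in a conductor-like polarizable continuum model of acetonitrile, the dimethoxymethyl member to one of 7.2 kcal/mol, a gap of 3.8 kcal/mol with the dimethoxymethyl member as the lower.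

The change from the gas phase to the conductor-like model of acetonitrile moves the phenoxy member's barrier by +2.3 kcal/mol and the dimethoxymethyl member's by +2.0 kcal/mol: the gap (the dimethoxymethyl member's barrier less the phenoxy member's) goes from -3.5 kcal/mol to -3.8 kcal/mol and so moves by 0.3 kcal/mol.

Among 128 counted pairs that 130 reactions of the class form, a gap moves by 0.5 kcal/mol in the median where a barrier moves by 2.0 kcal/mol (sizes alone), and by 1.0 kcal/mol or less in eight pairs of ten; the order that is called in the gas phase, in 94 pairs, stands in the conductor-like model of acetonitrile in 87, is turned round in none and is too close to call in 7; this pair is one of those counted.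

Should a further pair of this class come up, take the gap in the gas phase as the estimate of the gap in the conductor-like model of acetonitrile, usually to within 1.0 kcal/mol; a single barrier is another matter: its median move, 2.0 kcal/mol, is at least twice the gap's, 0.5 kcal/mol; how true the continuum model is lies outside these numbers.

For this pair the gap's move is 0.3 kcal/mol: within the 1.0 kcal/mol that covers eight cases of ten; the dimethoxymethyl member has the lower barrier in the gas phase and in the conductor-like model of acetonitrile alike: the order holds.

How often such an estimate holds was counted on some computed cases of the class; for further cases it may hold less often.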